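`O=[C:9]([CH:2]=[N+:1]=[N-:6])[CH2:8]Oc1ccccc1>>[N:6]#[N:1].O=[C:9]=[CH:2][CH2:8]Oc1ccccc1`

`O=[C:9]([CH:2]=[N+:1]=[N-:6])[CH2:8]C1OCCO1>>[N:6]#[N:1].O=[C:9]=[CH:2][CH2:8]C1OCCO1`

Taken from left to right as drawn, the one reaction is a Wolff rearrangement and so is the other.

The phenoxy member and the 1,3-dioxolan-2-yl member differ in one group, the substituent on C8. In the phenoxy member, this group is a phenyl ring attached through an oxygen atom. In the 1,3-dioxolan-2-yl member, it is a five-membered ring with two oxygen atoms, attached through the ring carbon between those oxygens. The left-hand side of each reaction holds one molecule, a diazo ketone: the carbonyl carbon C9 is bonded to C8 and to the diazo carbon C2, and C2 bears N1, which is bonded to the terminal N6. The right-hand side holds two molecules: dinitrogen, built from N1 and N6, and a ketene with C2 between C9 and C8. In both members, C8-C2 is a new bond, while C8-C9 and C2-N1 are gone. C9-C2 rises to a double bond, and N1-N6, drawn double on the left, is triple on the right. The changed group sits directly on C8 on each side, and C8 is an atom whose bonds change. On the right-hand side, the group belongs to the ketene.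

The reaction energies compared are electronic ones, for the gas phase; a reaction energy is, for both members, the difference between the separate, relaxed molecules of the two sides, left-hand side subtracted from right-hand side; lower means more negative or less positive, and a lower member is named only where the two differ by more than 1.0 kcal/mol; at neither level is a structure relaxed again: reactants and products stand as optimised at B3LYP-D3(BJ)/def2-SVP. At B3LYP-D3(BJ)/def2-SVP, -21.8 kcal/mol is computed as the reaction energy of the phenoxy member, -23.7 kcal/mol as that of the 1,3-dioxolan-2-yl member: the 1,3-dioxolan-2-yl member is lower in reaction energy by 1.9 kcal/mol. The phenoxy member's reaction energy at B3LYP-D3(BJ)/def2-TZVP amounts to -27.7 kcal/mol, the 1,3-dioxolan-2-yl member's to -28.7 kcal/mol; neither is named as the lower, since 1.0 kcal/mol is too close to call. Run the 1,3-dioxolan-2-yl member's reaction forwards and the phenoxy member's backwards, on paper: the energy of that exchange is the 1,3-dioxolan-2-yl member's reaction energy less the phenoxy member's. The shifts from B3LYP-D3(BJ)/def2-SVP to B3LYP-D3(BJ)/def2-TZVP are -5.9 kcal/mol (the phenoxy member) and -5.0 kcal/mol (the 1,3-dioxolan-2-yl member); with its sign, the difference is -1.9 kcal/mol before and -1.0 kcal/mol after the change, 0.9 kcal/mol apart. For this class the count runs over 135 pairs, which draw on 108 reactions: the median shift of a reaction energy is 5.7 kcal/mol in size, the median change of a difference 0.4 kcal/mol; eight in ten differences change by 0.8 kcal/mol or less; a lower member can be named at B3LYP-D3(BJ)/def2-SVP in 63 pairs: at B3LYP-D3(BJ)/def2-TZVP the same member is lower in 53, the other in none, and the call is too close in 10; this pair was itself counted. On a further pair from this class, take the difference as it stands at B3LYP-D3(BJ)/def2-SVP and use that value at B3LYP-D3(BJ)/def2-TZVP: eight pairs out of ten stay within 0.8 kcal/mol; of the 63 ranked pairs the ranking survives in 53; one reaction energy alone shifts by 5.7 kcal/mol in the median, at least double the 0.4 kcal/mol of a difference; the 0.8 kcal/mol reflects how the differences scatter, not how accurate either level is. This pair's own difference changes by 0.9 kcal/mol between the two settings, outside the rule's 0.8 kcal/mol; and a ranking is possible at B3LYP-D3(BJ)/def2-SVP (the 1,3-dioxolan-2-yl member lower) but not at B3LYP-D3(BJ)/def2-TZVP.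

How often such an estimate holds was counted on some computed cases of the class; for further cases it may hold less often.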